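`COC[C@H:8](C)[C:4](=O)[N:6]=[N+:3]=[N-:9]>>COC[C@H:8](C)[N:6]=[C:4]=O.[N:3]#[N:9]`

`CC(C)O[C@H:8](C)[C:4](=O)[N:6]=[N+:3]=[N-:9]>>CC(C)O[C@H:8](C)[N:6]=[C:4]=O.[N:3]#[N:9]`

The two reactions shown share their class: either one, taken from left to right as drawn, is a Curtius rearrangement.

The one change between the two structures is the group on C8: the methoxymethyl member carries a methoxymethyl group there, joined through its methylene carbon, and the isopropoxy member carries an isopropoxy group, joined through its oxygen. On the left-hand side of each reaction stands one molecule, an acyl azide: C8 is bonded to the carbonyl carbon C4, and C4 to the azide chain of N6, N3 and N9. On the right-hand side stand two molecules: an isocyanate, in which C8 is bonded to N6 and N6 to C4, and a nitrogen molecule made of N3 and N9. The bond changes are the same for both members. C8-N6 is the new bond, and it forms. C8-C4 breaks, and N6-N3 breaks. C4-N6 rises to a double bond, and N3-N9 rises to a triple bond. The changed group sits on C8, an atom whose bonds change, on each side: on the left-hand side C8 holds it beside C4, and on the right-hand side beside N6.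

The same structures, those optimised in the gas phase, are used in both media; either member's reaction energy is a difference between the separate, relaxed molecules of the two sides: right-hand side less left-hand side; the reaction energies compared are electronic ones, from the single level B3LYP-D3(BJ)/def2-SVP; two reaction energies within 1.0 kcal/mol of each other are too close to call; otherwise the more negative one is named as the lower.

In the gas phase the methoxymethyl member shows a reaction energy of -46.1 kcal/mol, the isopropoxy member one of -49.5 kcal/mol: the isopropoxy member is lower in reaction energy by 3.4 kcal/mol.

For the reaction energy in a conductor-like polarizable continuum model of toluene the calculation returns -46.0 kcal/mol for the methoxymethyl member and -48.8 kcal/mol for the isopropoxy member: a difference of 2.8 kcal/mol, and the isopropoxy member lies lower.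

The difference, the isopropoxy member's reaction energy less the methoxymethyl member's, is what a formal exchange would cost or give: the isopropoxy member's reaction forwards together with the methoxymethyl member's backwards.

The methoxymethyl member's reaction energy shifts by +0.1 kcal/mol between the gas phase and the conductor-like model of toluene; the isopropoxy member's shifts by +0.7 kcal/mol; the difference between the two changes by 0.6 kcal/mol, from -3.4 kcal/mol to -2.8 kcal/mol.

Within the class (297 counted pairs from 203 reactions), this change of medium shifts a reaction energy by 0.3 kcal/mol and the difference within a pair by 0.2 kcal/mol, median sizes; in eight pairs out of ten the difference changes by at most 0.5 kcal/mol; for the 148 pairs that can be ranked in the gas phase, the ranking in the conductor-like model of toluene is the same in 139, reversed in none and too close to call in 9; that count includes this pair.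

In the case of one more pair from this class, the difference in the gas phase is kept as the estimate in the conductor-like model of toluene, with 0.5 kcal/mol either way covering eight cases out of ten; of the 148 ranked pairs the ranking survives in 139; for a single reaction energy the median shift is 0.3 kcal/mol, above the difference's 0.2 kcal/mol yet under two times that; agreement between the two settings is counted; the accuracy of the continuum model is a separate matter.

The rule, applied to this pair, misses by 0.6 kcal/mol, outside the 0.5 kcal/mol allowed; the ranking is the same both times: the isopropoxy member lies lower in the gas phase and in the conductor-like model of toluene.

How often such an estimate holds was counted on some computed cases of the class; for further cases it may hold less often.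

B3LYP-D3(BJ)/def2-SVP puts the gas-phase reaction energies too high: on the same geometries ωB97M-V/def2-TZVP gives -55.1 kcal/mol for the methoxymethyl member and -58.8 kcal/mol for the isopropoxy member.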